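Bonds to keep in view in `c1cc([C:9]([C:7]2=[C:4]([CH3:3])CCCC2)=[O:6])co1>>c1cc(/[C:9](=[C:7]2\CCCC[C:4]2=[CH2:3])[OH:6])co1`: H3-O6 forms and H3-C3 breaks. The hydrogen is only part of the job, because the atoms between its two ends get rewritten too. Reading the two sides: C3 starts as a methyl carbon on C4, and C4 carries a double bond to C7 inside a six-membered ring of carbons. C7 holds C9, and C9 carries O6 and the furan ring. C3-C4 rises to a double bond. C4-C7 drops to a single bond. C7-C9 rises to a double bond. C9-O6 drops to a single bond. So H3 leaves one end of the chain C3, C4, C7, C9, O6 and lands on the other end, and the product has a hydroxyl group on C9 and a methylene end on C4.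

As drawn, from left to right, this step is a [1,5] sigmatropic shift of hydrogen from a methyl group, cis to the carbonyl group, to the oxygen of an enone or enal, giving a dienol.

The saddle point and the minima on both sides were optimised at B3LYP-D3(BJ)/def2-SVP in gas phase, and every other level in these notes is a single point on those geometries. Open questions for me: how high does the saddle point lie above the reactant, where does the product lie, and how far do those two numbers differ from level to level?

Before any energy, the convention: unless the sentence names something else, read every energy as electronic energy at B3LYP-D3(BJ)/def2-SVP in the gas phase and every barrier as measured from the reactant at its lowest located minimum. The step itself costs a barrier of 29.3 kcal/mol in electronic energy above the reactant at its lowest located minimum at B3LYP-D3(BJ)/def2-SVP in the gas phase. Its end point comes with a reaction energy of 15.8 kcal/mol in electronic energy between the reactant and the product, each at its lowest located minimum at B3LYP-D3(BJ)/def2-SVP in the gas phase.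

Now the single points, one functional after another, and where a functional appears with two basis sets, one basis set after the other. The first of that pair delivers a barrier of 33.5 kcal/mol in electronic energy above the reactant at its lowest located minimum at M06-2X/6-311+G(d,p)//B3LYP-D3(BJ)/def2-SVP in the gas phase. For the product end, the same single points give a reaction energy of 14.6 kcal/mol in electronic energy between the reactant and the product, each at its lowest located minimum at M06-2X/6-311+G(d,p)//B3LYP-D3(BJ)/def2-SVP in the gas phase. With B3LYP-D3(BJ)/def2-SVP as the reference, M06-2X/6-311+G(d,p)//B3LYP-D3(BJ)/def2-SVP gives a barrier, counted from the reactant at its lowest located minimum, that is 4.2 kcal/mol higher, in electronic energy in the gas phase.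

Swapping the basis set within the pair, the step shows a barrier of 33.0 kcal/mol in electronic energy above the reactant at its lowest located minimum at M06-2X/def2-TZVP//B3LYP-D3(BJ)/def2-SVP in the gas phase. The product end stands at a reaction energy of 14.1 kcal/mol in electronic energy between the reactant and the product, each at its lowest located minimum at M06-2X/def2-TZVP//B3LYP-D3(BJ)/def2-SVP in the gas phase. With B3LYP-D3(BJ)/def2-SVP as the reference, M06-2X/def2-TZVP//B3LYP-D3(BJ)/def2-SVP gives a barrier, counted from the reactant at its lowest located minimum, that is 3.7 kcal/mol higher, in electronic energy in the gas phase.

Another functional, on the basis set of the geometry's own level, returns a barrier of 32.0 kcal/mol in electronic energy above the reactant at its lowest located minimum at ωB97X-D/def2-SVP//B3LYP-D3(BJ)/def2-SVP in the gas phase. Its entry for the product end is a reaction energy of 17.0 kcal/mol in electronic energy between the reactant and the product, each at its lowest located minimum at ωB97X-D/def2-SVP//B3LYP-D3(BJ)/def2-SVP in the gas phase. With B3LYP-D3(BJ)/def2-SVP as the reference, ωB97X-D/def2-SVP//B3LYP-D3(BJ)/def2-SVP gives a barrier, counted from the reactant at its lowest located minimum, that is 2.7 kcal/mol higher, in electronic energy in the gas phase.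

The remaining functional, on that basis set as well, carries a barrier of 27.7 kcal/mol in electronic energy above the reactant at its lowest located minimum at PBE0-D3(BJ)/def2-SVP//B3LYP-D3(BJ)/def2-SVP in the gas phase. Its product end comes with a reaction energy of 15.3 kcal/mol in electronic energy between the reactant and the product, each at its lowest located minimum at PBE0-D3(BJ)/def2-SVP//B3LYP-D3(BJ)/def2-SVP in the gas phase. With B3LYP-D3(BJ)/def2-SVP as the reference, PBE0-D3(BJ)/def2-SVP//B3LYP-D3(BJ)/def2-SVP gives a barrier, counted from the reactant at its lowest located minimum, that is 1.6 kcal/mol lower, in electronic energy in the gas phase.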